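We begin at the reactant end of the path, where nothing has changed yet and every bond stands as drawn on the left of this reaction: `C=C[N:7]=[N+:3]=[N-:9].CN(C)/[CH:1]=[CH:5]/C#N>>C=C[N:7]1[N:3]=[N:9][C@@H:1](N(C)C)[C@@H:5]1C#N`. The step drawn here, read from left to right, is a 1,3-dipolar cycloaddition of an azide to an alkene.

Let us read the left side slowly. The azide is a chain of three nitrogens, N7, N3 and N9, with a vinyl group on N7. N3 in the middle carries a formal positive charge and N9 at the terminus a formal negative charge. The alkene has C1 and C5 joined by a double bond, each with one hydrogen. The dimethylamino group stands on C1, the cyano group stands on C5, and the two groups are drawn trans across C5-C1.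

Now the right side. The product has a ring of five atoms and no formal charges. Tracing the ring, we go from N7 to N3, to N9, to C1, to C5 and back to N7. Two bonds form, N7-C5 and N9-C1. Reading the drawing, C5-C1 drops to a single bond and N7-N3 drops to a single bond. The vinyl group stays on N7, the dimethylamino group on C1 and the cyano group on C5.

Two conventions go on the board now. Bond orders are Wiberg bond orders in the IAO basis and charges are IAO charges. Energies are given in electronic energy at B3LYP-D3(BJ)/def2-SVP in the gas phase and a barrier is counted from the complex of the two partners, unless something else is named.

How far along must we go to reach the transition state? The transition state lies at 48% of the stretch of the path in which the bonds change. We look there at the two new bonds, N7-C5 and N9-C1: at 48% of the stretch of the path in which the bonds change, the electronic energy at B3LYP-D3(BJ)/def2-SVP in the gas phase is 29.4 kcal/mol above the complex of the two partners, with N7-C5 at 2.03 Å (bond order 0.40), N9-C1 at 2.09 Å (0.39).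

How far have these two bonds come at this point? The two forming bonds have made 42% of their change in bond order at the transition state, on average: by that measure (under 40% early, over 60% late) it is central; where it lies on the way, in per cent of the stretch, is another measure.

And how high is the climb to this saddle point? The calculation gives a barrier of 29.4 kcal/mol above the complex of the two partners, in electronic energy at B3LYP-D3(BJ)/def2-SVP in the gas phase. Beside it stands a barrier of 32.8 kcal/mol above the complex of the two partners, in electronic energy at ωB97M-V/def2-TZVP//B3LYP-D3(BJ)/def2-SVP in the gas phase. The path runs in one stage.

Let us stay with N7-C5 and N9-C1 and go on along the path: at 73% of the stretch of the path in which the bonds change, the electronic energy at B3LYP-D3(BJ)/def2-SVP in the gas phase is 20.7 kcal/mol above the complex of the two partners, with N7-C5 at 1.77 Å (bond order 0.72), N9-C1 at 1.85 Å (0.67).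

The point at 73% of that stretch is not the path's end: its energy stands 24.7 kcal/mol above the minimum at the product end of the path. The whole step has a reaction energy of -4.0 kcal/mol between the minima at the two ends of the path, in electronic energy at B3LYP-D3(BJ)/def2-SVP in the gas phase. With the geometries unchanged, a better level, ωB97M-V/def2-TZVP, gives this step a reaction energy of -11.6 kcal/mol.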